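A: Start with what the forecaster could see. It had the two structures, `C[C:4]1=[CH:1][C@@:5]2(N)N[C@@H:6]12` and `Cc1c[nH]c(N)c1`, the list of bonds that change, and the method. It had no energy, no length and no bond order from any calculation.

B: And the structures say what?

A: The reactant is a bicycle. A three-membered ring holding the ring nitrogen, C5 and C6 shares one edge with the carbon ring of C4, C1, C5 and C6. C5 bears the amino group and C4 the methyl group. C5-C6 breaks, and what remains is one five-membered ring.

B: How did the forecaster get from there to a barrier?

A: The forecaster reasoned that opening the small rings and reaching the flat five-membered product should release a great deal of energy. It thought that the amino group on C5 could feed its lone pair into that carbon as the shared bond stretches. The forecaster argued that an opening of this kind would otherwise be awkward in so small a bicycle, and that push and pull should bring the barrier to something accessible.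

B: And the look of the transition state?

A: The forecaster inferred that so much released energy should place the transition state early. It expected the shared bond to be stretched only part of the way toward the separation in the product.

B: Then the geometry. Where does the bond stand?

A: The calculation gives C5-C6 at 1.49 Å at the reactant end of the path and C5-C6 at 1.87 Å at the transition state. The saddle point carries a single imaginary frequency of 497i cm-1.

B: How far has the bond gone electronically?

A: A convention is needed here: the charges are IAO charges and the bond orders are of Wiberg's kind, in the IAO basis, at B3LYP-D3(BJ)/def2-SVP. The calculation gives C5-C6 with a bond order of 0.46 at the transition state, and C5-C6 has made 57% of its change in bond order.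

B: Do the two carbons take on charge?

A: For C5 the calculation gives a charge of 0.22 e on C5 at the reactant end of the path and a charge of 0.33 e on C5 at the transition state. For C6 it gives a charge of -0.11 e on C6 at the reactant end of the path and a charge of -0.29 e on C6 at the transition state.

B: Is there any pause on the way?

A: By the calculation, along the path the bonds change in one stage.

B: Now the energies.

A: For these, what follows is electronic energy at ωB97M-V/def2-TZVP on geometries from B3LYP-D3(BJ)/def2-SVP in the gas phase wherever nothing else is named, with each barrier counted from the minimum at the reactant end of the path. The calculation gives a 19.4 kcal/mol barrier in electronic energy above the minimum at the reactant end of the path at ωB97M-V/def2-TZVP//B3LYP-D3(BJ)/def2-SVP in the gas phase. For the whole step it gives a reaction energy of -72.7 kcal/mol in electronic energy between the minima at the two ends of the path at ωB97M-V/def2-TZVP//B3LYP-D3(BJ)/def2-SVP in the gas phase.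

B: Then the verdicts, one by one. The height?

A: On the height, the blind forecast of 18.0 kcal/mol for the barrier in electronic energy above the minimum at the reactant end of the path at ωB97M-V/def2-TZVP//B3LYP-D3(BJ)/def2-SVP in the gas phase came out 1.4 kcal/mol too low, which counts as a hit.

B: The bond length?

A: On the length, the blind forecast of 1.95 Å for C5-C6 at the transition state came out 0.08 Å too long, which counts as a hit.

B: And the position along the path?

A: On the position, the blind forecast that the transition state would be early does not hold: this is a central transition state.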